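The reactant end of the path holds two partners, and every bond there stands as drawn on the left of the reaction `[CH2:3]=[NH+:8][CH2-:2].CO[C:7]#[CH:1]>>CO[C:7]1=[CH:1][CH2:3][NH:8][CH2:2]1`. The partner that holds N8 is a chain of three heavy atoms: C3, N8 and C2. C3 is a methylene end joined to N8 by a double bond. N8 carries one hydrogen and the formal positive charge. C2 is a methylene end joined to N8 by a single bond, and it carries the formal negative charge. The other partner has a triple bond between C1 and C7; C1 carries a hydrogen, and C7 carries the methoxy group. The reacting atoms are four carbons and one nitrogen: C1, C2, C3, C7 and N8.

As drawn, from left to right, this step is a 1,3-dipolar cycloaddition of an azomethine ylide to an alkyne.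

The drawing fixes what must change. Two bonds form, C3-C1 and C2-C7, and each joins a methylene end of the chain to a carbon of the triple bond. A ring of five atoms closes, running C1, C3, N8, C2, C7 and back to C1. C3-N8 drops to a single bond, and C1-C7, triple on the left, stands as a double bond on the right. N8 keeps its hydrogen and C7 its methoxy group, and the formal charges of the left side are gone on the right: the product `COC1=CCNC1` carries none. What remains open is where along this change the transition state sits and how high it stands.

The setting, unless another is named: electronic energy, B3LYP-D3(BJ)/def2-SVP, the gas phase, with a barrier measured from the complex of the two partners. By bond order is meant the Wiberg bond order in the IAO basis, by charge the IAO charge.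

Where does the transition state lie? 20% of the stretch of the path in which the bonds change lies before the transition state. How far have the bond changes come there? Judged by how far the bond changes have come at the transition state, 15% on average (under 40% early, over 60% late), the transition state is early; the per cent of the stretch says where it lies on the way, which is another measure. How high is the climb to it? The calculation gives a 2.2 kcal/mol barrier in electronic energy above the complex of the two partners at B3LYP-D3(BJ)/def2-SVP in the gas phase. Beside it stands a 2.9 kcal/mol barrier in electronic energy above the complex of the two partners at ωB97M-V/def2-TZVP//B3LYP-D3(BJ)/def2-SVP in the gas phase. Along the path the bonds change in one stage.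

The atoms to look at are C3 and C1, and C2 and C7, the pairs of the two new bonds: once 20% of the stretch of the path in which the bonds change lies behind, the electronic energy at B3LYP-D3(BJ)/def2-SVP in the gas phase has come to 2.2 kcal/mol above the complex of the two partners; C3-C1 measures 2.73 Å (bond order 0.15), C2-C7 measures 2.45 Å (0.18). Then C3 with C1 and C2 with C7 come up again: once 97% of that stretch lies behind, the energy has come to -72.6 kcal/mol; C3-C1 measures 1.74 Å (bond order 0.93), C2-C7 measures 1.54 Å (0.96).

The point at 97% of that stretch is not the path's end: its energy stands 17.5 kcal/mol above the minimum at the product end of the path. The calculation assigns the step a -90.1 kcal/mol reaction energy in electronic energy between the minima at the two ends of the path at B3LYP-D3(BJ)/def2-SVP in the gas phase.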